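What could the forecaster see? It had the structures, the bonds that change, the level and the medium. It also knew that the question concerned a boat. It had no number of the calculation. I start where it started, with the step as drawn: `F[C:1](=[CH2:3])[CH2:7][CH2:6][C:8](Cl)=[CH2:5]>>F[C:1]([CH2:3][CH2:5][C:8](Cl)=[CH2:6])=[CH2:7]`. As drawn, from left to right, this step is a Cope rearrangement. The molecules on the two sides of this step are the same, though atoms have changed places: the step is degenerate.

I read the drawing atom by atom. C1 carries the fluorine and C8 carries the chlorine. C3 and C5 are the methylene ends of the two double bonds. C7 and C6 are the two methylene carbons in the middle of the chain, bonded to each other. That fixes the drawn changes. C7-C6 breaks. C3-C5 forms, a new bond between the two ends. C1-C7 rises to a double bond and C6-C8 rises to a double bond. C3-C1 drops to a single bond and C8-C5 drops to a single bond. The reacting atoms form a ring of six atoms. A boat means that those six atoms lie roughly as in the boat form of cyclohexane, not as in its chair form.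

Now I follow the forecaster. The forecaster reasoned that C1 and C8 would carry the most radical-like character. It expected fluorine and chlorine to stabilize those centres through lone-pair donation. That should pull the array tighter and shave the barrier. The forecaster judged the boat a disfavoured arrangement that should add a penalty to the barrier. It reasoned that the penalty and the halogen help should both go into its barrier figure. The forecaster argued that degeneracy should force the forming and breaking bonds to equal lengths. It expected the halogens to tighten both bonds below the value for a bare diene in a boat. The forecaster concluded that the symmetric midpoint of an identity reaction should make the transition state central.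

I go to the calculation, geometry before energy. The saddle point carries a single imaginary frequency of 519i cm-1. The path runs in one stage.

Take the new bond. The finished bond shows a C3-C5 distance of 1.54 Å at the product end of the path. The optimised saddle point has a C3-C5 distance of 2.14 Å at the transition state. The forecast of 1.95 Å for C3-C5 is 0.19 Å shorter than the calculated value.

Now the breaking bond. Its starting value is a C7-C6 distance of 1.54 Å at the reactant end of the path. At the saddle point I find a C7-C6 distance of 2.14 Å at the transition state. The forecast of 1.95 Å for C7-C6 is 0.19 Å shorter than the calculated value. C3-C5 at the transition state, 2.14 Å, and C7-C6, 2.14 Å, are about the same.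

Next, the energies. Unless something else is named, an energy here is a free energy (low modes after Grimme, 1 atm) at ωB97M-V/def2-TZVP on geometries from B3LYP-D3(BJ)/def2-SVP in the gas phase and a barrier is counted from the reactant at its lowest located minimum. I set the two ends of the step side by side. The calculation has a reaction energy of 0.0 kcal/mol at ωB97M-V/def2-TZVP//B3LYP-D3(BJ)/def2-SVP in the gas phase, in free energy (low modes after Grimme, 1 atm), between the reactant and the product, each at its lowest located minimum.

Does the surrounding medium move the climb? At B3LYP-D3(BJ)/def2-SVP, in electronic energy, the SMD (solvation model based on density) continuum model of acetonitrile in place of the gas phase lowers the barrier, counted from the reactant at its lowest located minimum, by 1.7 kcal/mol. At B3LYP-D3(BJ)/def2-SVP, in electronic energy, the SMD (solvation model based on density) continuum model of toluene in place of the gas phase moves the barrier, counted from the reactant at its lowest located minimum, by 0.6 kcal/mol: the two values count as about the same.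

I return to the climb in free energy. On the geometries optimised at B3LYP-D3(BJ)/def2-SVP, the saddle point's and those of the minima on both sides, the barrier in free energy (low modes after Grimme, 1 atm) above the reactant at its lowest located minimum in the gas phase comes to 39.7 kcal/mol at B3LYP-D3(BJ)/def2-SVP, 41.9 kcal/mol at B3LYP/6-31G(d), 41.0 kcal/mol at PBE0-D3(BJ)/def2-TZVP, 46.6 kcal/mol at ωB97X-D/def2-SVP and 45.7 kcal/mol at ωB97M-V/def2-TZVP. The blind forecast of 39.5 kcal/mol for the barrier in free energy (low modes after Grimme, 1 atm) above the reactant at its lowest located minimum at ωB97M-V/def2-TZVP//B3LYP-D3(BJ)/def2-SVP in the gas phase lies 6.2 kcal/mol under the calculated value.

One question is left: where on the path does the saddle point stand? Bond orders are Wiberg bond orders in the IAO basis and charges are IAO charges, at B3LYP-D3(BJ)/def2-SVP. The two bonds that form and break show C3-C5 with a bond order of 0.44 at the transition state and C7-C6 with a bond order of 0.44. On the fluorine side I note C1-C7 with a bond order of 1.41 and C3-C1 with a bond order of 1.41. On the chlorine side I note C6-C8 with a bond order of 1.43 and C8-C5 with a bond order of 1.43. Now the progress of each bond. C3-C5 has covered 45% of the way to its product bond order. C7-C6 has covered 55% of the way to its product bond order. The two forming and breaking bonds have made 50% of their change in bond order on average. The calculation also assigns a synchronicity of 0.90 at the transition state. The blind forecast that the transition state would be central holds: the saddle point is central.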